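`CC[N+:2](=[CH2:8])[O-:1].C/[CH:4]=[CH:9]/C>>CC[N:2]1[CH2:8][C@@H:4](C)[C@H:9](C)[O:1]1`

`CC[N+:2](=[CH2:8])[O-:1].CO/[CH:9]=[CH:4]/C>>CC[N:2]1[CH2:8][C@@H:4](C)[C@H:9](OC)[O:1]1`

As drawn, from left to right, either reaction is a 1,3-dipolar cycloaddition of a nitrone to an alkene.

Both reactions start from the same nitrone: the methylene carbon C8 is double-bonded to N2, and N2 also carries an ethyl group and the oxygen O1. N2 bears the formal positive charge and O1 the formal negative charge. In each alkene partner, C4 and C9 are joined by a double bond drawn trans, and C4 bears a methyl group. Two bonds form in either reaction: C8-C4 and O1-C9. C8-N2 drops to a single bond, and C4-C9 drops to a single bond; no bond is drawn as breaking. The one group that differs stands on C9. In the methyl member, C9 bears a methyl group, which makes the alkene symmetric in its substitution. In the methoxy member, C9 bears a methoxy group, attached through its oxygen. This group therefore sits directly on a reacting atom, one that gains a bond to O1. Each product is a neutral five-membered ring of O1, N2, C8, C4 and C9, with the ethyl group on N2 and the methyl group on C4. The varied group remains on C9, the ring carbon bonded to O1.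

No structure is optimised anew for the other kind of energy: geometries and harmonic frequencies are those of B3LYP-D3(BJ)/def2-SVP; no lower barrier is named where the two lie within 1.0 kcal/mol; for either member a barrier is the height above the separated molecules; the barriers are given at B3LYP-D3(BJ)/def2-SVP, in the gas phase, all of them; 298.15 K and 1 atm, ideal gas, are the conditions of the free energies; the free energy, unlike the electronic energy, counts that two separate molecules give up free motion to reach one saddle point. Where a member can go endo or exo, its exo transition state is the one taken; the endo paths are not compared here. Endo and exo go by the alkene's methyl group here, and not by the group that is varied.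

In electronic energy the calculation gives 11.3 kcal/mol for the methyl member and 7.9 kcal/mol for the methoxy member; the gap is 3.4 kcal/mol, and the lower barrier is the methoxy member's.

The methyl member comes to a barrier of 25.0 kcal/mol in free energy, the methoxy member to one of 22.2 kcal/mol: the two lie 2.8 kcal/mol apart, and the methoxy member has the lower barrier.

Between electronic energy and free energy the two barriers move by +13.7 kcal/mol (the methyl member) and +14.3 kcal/mol (the methoxy member); the gap between the two, counted as the methoxy member's barrier less the methyl member's, changes from -3.4 kcal/mol to -2.8 kcal/mol, by 0.6 kcal/mol.

Across 211 counted pairs of 286 reactions in this class, by size, the median move is 14.6 kcal/mol for a barrier and 0.5 kcal/mol for a gap, and eight gaps of ten move by 0.8 kcal/mol or less; 136 of the pairs have a gap that is called in electronic energy: in free energy the order is kept in 116 of these, turned round in none and too close to call in 20; this pair is among those counted.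

If a further pair of this class is in question, take the gap in electronic energy as the estimate of the gap in free energy, usually to within 0.8 kcal/mol; a barrier by itself moves by 14.6 kcal/mol in the median, at least twice as far as a gap (0.5 kcal/mol); how true the harmonic treatment is lies outside these numbers.

Worked on this pair: a move of 0.6 kcal/mol, within the allowance of 0.8 kcal/mol; the methoxy member has the lower barrier in electronic energy and in free energy alike: the order holds.

How often such an estimate holds was counted on some computed cases of the class; for further cases it may hold less often.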